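The bonds that have to change can be read from the drawing: `COC[C:8]1=[CH:7][C:1](=O)[C@@H:6]1C#N>>COC/[C:8]([CH:7]=[C:1]=O)=[CH:6]/C#N`. C1-C6 breaks, and that opens the ring. C1-C7 rises to a double bond, C8-C6 rises to a double bond, and C7-C8 drops to a single bond. The drawn reactant has a four-membered ring of carbons, C1, C6, C8 and C7, and the drawn product has no ring. The cyano group stands on C6, the methoxymethyl group stands on C8, and the carbonyl oxygen stands on C1. The step drawn here, read from left to right, is an electrocyclic ring opening of a cyclobutenone to a vinylketene.

Anyone planning to make or use this ring has two plain questions. How high is the barrier to opening it? And how much does that figure depend on the level used to score the structures?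

The saddle point and the minima on both sides were optimised at B3LYP-D3(BJ)/def2-SVP. Every other level here is a single point on those geometries. One note before the energies: what follows is electronic energy at B3LYP-D3(BJ)/def2-SVP in the gas phase wherever nothing else is named, with each barrier counted from the minimum at the reactant end of the path.

Take the shifts ahead of the barriers. On the basis-set side, going from B3LYP-D3(BJ)/def2-SVP to B3LYP-D3(BJ)/6-31G(d)//B3LYP-D3(BJ)/def2-SVP, in electronic energy in the gas phase, moves the barrier, counted from the minimum at the reactant end of the path, by 0.1 kcal/mol, which counts as about the same. On the functional side, with the basis set kept, going from B3LYP-D3(BJ)/def2-SVP to PBE0-D3(BJ)/def2-SVP//B3LYP-D3(BJ)/def2-SVP, in electronic energy in the gas phase, raises the barrier, counted from the minimum at the reactant end of the path, by 2.8 kcal/mol. With functional and basis set both changed, going from B3LYP-D3(BJ)/def2-SVP to M06-2X/6-311+G(d,p)//B3LYP-D3(BJ)/def2-SVP, in electronic energy in the gas phase, raises the barrier, counted from the minimum at the reactant end of the path, by 2.6 kcal/mol. The same double change applies to the next level, where going from B3LYP-D3(BJ)/def2-SVP to ωB97X-D/def2-TZVP//B3LYP-D3(BJ)/def2-SVP, in electronic energy in the gas phase, raises the barrier, counted from the minimum at the reactant end of the path, by 3.5 kcal/mol. And for the last of the levels, going from B3LYP-D3(BJ)/def2-SVP to ωB97M-V/def2-TZVP//B3LYP-D3(BJ)/def2-SVP, in electronic energy in the gas phase, raises the barrier, counted from the minimum at the reactant end of the path, by 3.0 kcal/mol.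

Now the barriers themselves, in the same order of levels. Breaking C1-C6 has to pass a 20.5 kcal/mol barrier in electronic energy above the minimum at the reactant end of the path at B3LYP-D3(BJ)/def2-SVP in the gas phase. On the same structures, the calculation has a 20.6 kcal/mol barrier in electronic energy above the minimum at the reactant end of the path at B3LYP-D3(BJ)/6-31G(d)//B3LYP-D3(BJ)/def2-SVP in the gas phase. Next comes a 23.3 kcal/mol barrier in electronic energy above the minimum at the reactant end of the path at PBE0-D3(BJ)/def2-SVP//B3LYP-D3(BJ)/def2-SVP in the gas phase. After that stands a 23.2 kcal/mol barrier in electronic energy above the minimum at the reactant end of the path at M06-2X/6-311+G(d,p)//B3LYP-D3(BJ)/def2-SVP in the gas phase. The list goes on with a 24.0 kcal/mol barrier in electronic energy above the minimum at the reactant end of the path at ωB97X-D/def2-TZVP//B3LYP-D3(BJ)/def2-SVP in the gas phase. It closes with a 23.5 kcal/mol barrier in electronic energy above the minimum at the reactant end of the path at ωB97M-V/def2-TZVP//B3LYP-D3(BJ)/def2-SVP in the gas phase.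

And how does the open chain stand against the four-membered ring? For this pair of structures the calculation has a reaction energy in electronic energy between the minima at the two ends of the path at B3LYP-D3(BJ)/def2-SVP in the gas phase that comes to -10.1 kcal/mol. The same two minima show a reaction energy in electronic energy between the minima at the two ends of the path at B3LYP-D3(BJ)/6-31G(d)//B3LYP-D3(BJ)/def2-SVP in the gas phase that comes to -8.9 kcal/mol. Next in line are a reaction energy in electronic energy between the minima at the two ends of the path at PBE0-D3(BJ)/def2-SVP//B3LYP-D3(BJ)/def2-SVP in the gas phase that comes to -5.7 kcal/mol and a reaction energy in electronic energy between the minima at the two ends of the path at M06-2X/6-311+G(d,p)//B3LYP-D3(BJ)/def2-SVP in the gas phase that comes to -8.3 kcal/mol. The list ends with a reaction energy in electronic energy between the minima at the two ends of the path at ωB97X-D/def2-TZVP//B3LYP-D3(BJ)/def2-SVP in the gas phase that comes to -6.6 kcal/mol and a reaction energy in electronic energy between the minima at the two ends of the path at ωB97M-V/def2-TZVP//B3LYP-D3(BJ)/def2-SVP in the gas phase that comes to -6.6 kcal/mol.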